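Five atoms make up the ring in which the bonds change, and the step as drawn shows them by label: `[CH2:4]=[S+:3][O-:5].CCC(=O)/[CH:9]=[CH:6]\C>>CCC(=O)[C@@H:9]1[O:5][S:3][CH2:4][C@@H:6]1C`. C4, S3 and O5 come from `[CH2:4]=[S+:3][O-:5]`; C6 and C9 come from `C/[CH:6]=[CH:9]\C(=O)CC`. The step drawn here, read from left to right, is a 1,3-dipolar cycloaddition of a sulfine (a thiocarbonyl oxide) to an alkene. Two bonds form, C4-C6 and O5-C9, and they give `CCC(=O)[C@@H:9]1[O:5][S:3][CH2:4][C@@H:6]1C`, a five-membered ring with the propanoyl group on C9 and a methyl group on C6. The transition state is exo, with the carbonyl of the propanoyl group s-cis to the reacting C6-C9 double bond.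

A synthetic chemist wants one figure for the climb to that transition state, but which figure is it? How high is the barrier in bare electronic energy? What happens to it as the vibrations and the standard state come in? And where does the count begin?

Unless something else is named, an energy here is an electronic energy at ωB97M-V/def2-TZVP on geometries from B3LYP-D3(BJ)/def2-SVP in the gas phase, and a barrier is counted from the separated molecules. On that footing the step faces an 18.6 kcal/mol barrier in electronic energy above the separated molecules at ωB97M-V/def2-TZVP//B3LYP-D3(BJ)/def2-SVP in the gas phase. The first correction to the bare figure brings a 20.5 kcal/mol barrier in electronic energy with zero-point energy above the separated molecules at ωB97M-V/def2-TZVP//B3LYP-D3(BJ)/def2-SVP in the gas phase.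

The enthalpy of activation is the heat taken up at constant pressure in going from the starting molecules to the transition state. On that scale the step shows a 19.7 kcal/mol barrier in enthalpy above the separated molecules at ωB97M-V/def2-TZVP//B3LYP-D3(BJ)/def2-SVP in the gas phase. The figure I read first as a synthetic chemist is free energy, and here the step has a 33.5 kcal/mol barrier in free energy (harmonic, 1 atm) above the separated molecules at ωB97M-V/def2-TZVP//B3LYP-D3(BJ)/def2-SVP in the gas phase. A separate treatment of the soft vibrations gives a 33.6 kcal/mol barrier in free energy (low modes after Grimme, 1 atm) above the separated molecules at ωB97M-V/def2-TZVP//B3LYP-D3(BJ)/def2-SVP in the gas phase. The standard state remains to be chosen, and the two figures for it are a 31.6 kcal/mol barrier in free energy (harmonic, 1 M) above the separated molecules at ωB97M-V/def2-TZVP//B3LYP-D3(BJ)/def2-SVP in the gas phase and a 31.7 kcal/mol barrier in free energy (low modes after Grimme, 1 M) above the separated molecules at ωB97M-V/def2-TZVP//B3LYP-D3(BJ)/def2-SVP in the gas phase.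

All of these count from the separated molecules. A second place to start brings a 26.0 kcal/mol barrier in electronic energy above the complex of the two partners at ωB97M-V/def2-TZVP//B3LYP-D3(BJ)/def2-SVP in the gas phase. The same complex, taken in free energy, gives a 29.5 kcal/mol barrier in free energy (harmonic, 1 atm) above the complex of the two partners at ωB97M-V/def2-TZVP//B3LYP-D3(BJ)/def2-SVP in the gas phase.

How far apart do the two zeros lie? Counted from the complex of the two partners the barrier in electronic energy at B3LYP-D3(BJ)/def2-SVP in the gas phase is 10.4 kcal/mol higher than counted from the separated molecules. One caution: in a basis of this size each partner borrows the other's basis functions once the two are close, which lowers the complex and the transition state by a few kcal/mol against the separated molecules (basis-set superposition).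

What remains is the end of the path, the closed ring.

The step shows a -32.3 kcal/mol reaction energy in electronic energy between the minima at the two ends of the path at B3LYP-D3(BJ)/def2-SVP in the gas phase.

It shows a -26.7 kcal/mol reaction energy in electronic energy between the minima at the two ends of the path at ωB97M-V/def2-TZVP//B3LYP-D3(BJ)/def2-SVP in the gas phase.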